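The bonds to be made and broken carry their atom labels in this drawing: `Clc1cc(Cl)c[n:8]c1.Clc1ccc([C:5](=[O:6])[O:1][OH:7])cc1>>Clc1cc(Cl)c[n+:8]([O-:7])c1.Clc1ccc([C:5]([OH:6])=[O:1])cc1`. The step drawn here, read from left to right, is an oxidation of a pyridine at nitrogen to its N-oxide by a peracid. Two bonds have to be made, N8-O7 and H7-O6, and two have to be broken, O7-H7 and O7-O1. The pyridine is a six-membered ring with one nitrogen, N8, and a chlorine on each of the ring carbons at positions three and five. N8 bears no hydrogen and no charge, and it is bonded only to its two ring neighbours. The peracid has a benzene ring with a chlorine on the carbon para to the one that bears C5. C5 carries a double bond to O6 and a single bond to O1. O1 is joined to O7 by a single oxygen-oxygen bond, and O7 carries H7, the one hydrogen of the peracid group. O6, the oxygen that receives H7, stands on the same carbon as O1, the oxygen that parts from O7. C5-O6 drops to a single bond and O1-C5 rises to a double bond. New in the products are the N8-O7 bond, with a formal plus charge on N8 and a formal minus charge on O7, and a carboxylic acid group, in which O1 is the double-bonded oxygen on C5 and O6 bears the former H7. The two barriers told here count from the separated molecules; in this class two molecules meet at the saddle point; all at B3LYP-D3(BJ)/def2-SVP, geometries and harmonic frequencies too, as ideal gases at 298.15 K and 1 atm each. A Gibbs free energy of activation adds to the electronic barrier the changes in zero-point energy, thermal enthalpy and, times minus the temperature, entropy. This step's barrier is 13.9 kcal/mol in electronic energy and 23.9 kcal/mol in free energy: a correction of +10.0 kcal/mol. Two molecules become one unit at the saddle point, so free motion turns into vibration: the entropy term alone comes to +10.3 kcal/mol. The median of the corrections over 58 counted steps of this class is +10.2 kcal/mol; between +9.7 kcal/mol and +12.4 kcal/mol lie four of five; the step told here lies inside that range. With 10.2 kcal/mol added, the electronic barrier met the barrier in free energy within 2.2 kcal/mol in at least four of five counted steps; the same serves for a further step of the class. Checked on this step itself: 24.1 kcal/mol from the rule, 23.9 kcal/mol from the calculation, a distance of 0.2 kcal/mol, inside the margin.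

How often such an estimate holds was counted on some computed cases of the class; for further cases it may hold less often.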